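The bonds to be made, and those whose drawn order changes, can be read from the labels on the two sides of the reaction: `COC(=O)C[C:4]#[N+:3][S-:6].CS[CH:9]=[CH2:8]>>COC(=O)C[C:4]1=[N:3][S:6][CH2:8][C@@H:9]1SC`. The step drawn here, read from left to right, is a 1,3-dipolar cycloaddition of a nitrile sulfide to an alkene.

Two bonds form, C4-C9 and S6-C8, and no bond breaks outright. The molecule on the left, `COC(=O)C[C:4]#[N+:3][S-:6]`, is a methyl ester whose carbonyl carbon is joined to a methylene group, and this methylene group stands on C4. C4 is triple-bonded to N3, and N3 carries the terminal sulfur atom S6. As drawn, N3 bears a formal positive charge and S6 a formal negative charge, so the three atoms C4, N3 and S6 form a chain with separated charges. Its partner, `[CH2:8]=[CH:9]SC`, is methyl vinyl sulfide. C9 bears a methylthio group and one hydrogen atom, and it is double-bonded to the terminal methylene carbon C8. The labels pair the two ends of each molecule: C4 bonds to C9, the alkene carbon that bears sulfur, and S6 bonds to the methylene end, C8. C9-C8 drops to a single bond. C4-N3, drawn as a triple bond on the left, is drawn as a double bond on the right. The product, `COC(=O)C[C:4]1=[N:3][S:6][CH2:8][C@@H:9]1SC`, is neutral and has no formal charges. Its new five-membered ring consists of C4, N3, S6, C8 and C9. In this ring, C4 keeps the side chain with the ester group, and C9 is a stereocentre, drawn with one configuration, that bears the methylthio group.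

Electronic energies in the gas phase, barriers from the separated molecules; both levels on geometries from B3LYP-D3(BJ)/def2-SVP. 3.4 kcal/mol at B3LYP-D3(BJ)/def2-SVP, 7.2 kcal/mol at B3LYP-D3(BJ)/def2-TZVP: this step's barrier moves by +3.8 kcal/mol between the two. Of its class 453 steps are computed alike: for them that move has a median of +3.0 kcal/mol, and eight of ten lie between +2.2 kcal/mol and +4.1 kcal/mol: this step lies inside that span. In eight of ten or more of these steps the class's median, added to the barrier at B3LYP-D3(BJ)/def2-SVP, gave the barrier at B3LYP-D3(BJ)/def2-TZVP to within 1.1 kcal/mol: on a next step of the class computed alike allow for that much. Held against this step: the sum, 6.4 kcal/mol, lies 0.8 kcal/mol from the barrier at B3LYP-D3(BJ)/def2-TZVP, 7.2 kcal/mol: inside the allowance.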